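A: Take the drawn step: `CC[C@@H](C)CCCCc1oc(=O)c(C)c(OC[CH:8]=[CH2:9])[c:7]1>>CC[C@@H](C)CCCCc1oc(=O)c(C)c2[c:7]1[C@H:8]([CH2:9])CO2`. On the left, C7 is a ring carbon bearing no hydrogen, flanked by the carbon carrying the alkyl chain and the carbon carrying the allyloxy group.

B: And the other reacting atoms?

A: C8 is the inner alkene carbon of that allyl group, and C9 is its terminal methylene. C8-C7 forms and C9-C8 falls to a single bond. The reaction is a five-membered ring closure by an aryl radical on an allyl group.

B: What would one have expected from the structures alone?

A: The forecaster reasoned that the radical at C7 would be very reactive because its unpaired electron would sit in an orbital of high s character. It expected the new carbon-carbon bond to release much energy, so the transition state should have a long forming bond. The forecaster judged that the tether through the oxygen should suit the closure. It expected a mild penalty from the alkyl chain next to C7. It thought that freezing the allyl rotations would cost some free energy.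

B: What does the transition state look like?

A: The optimised structure has C8-C7 at 2.34 Å in the transition state and C9-C8 at 1.34 Å in the transition state. The forecast of 2.32 Å for C8-C7 came out 0.02 Å too short.

B: And C9-C8 on either side of that picture?

A: The calculation returns C9-C8 measuring 1.32 Å at the start of the path and C9-C8 at 1.49 Å at the path's product end.

B: How high does the barrier lie?

A: Gas-phase free energy (Grimme's treatment of low modes, 1 atm and 298 K) is meant, measured from the minimum at the start of the path. A neural network potential named OrbMol v2 supplied both geometries and energies. This step has a barrier of 3.7 kcal/mol. The blind forecast of 6.0 kcal/mol for the barrier proved 2.3 kcal/mol too high. The path was followed from a single starting conformer.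

B: Where does the step finish?

A: The computed step closes with a reaction energy of -36.8 kcal/mol, between the minima at either end. The potential mimics ωB97M-V in def2-TZVPD.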